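How high is the barrier of the step `C/[N:2]=[N+:3](\C)[N-:7]C(=O)C(F)(F)F.CC(=O)O[CH:1]=[CH2:8]>>CC(=O)O[C@H:1]1[N:7](C(=O)C(F)(F)F)[N:3](C)[N:2](C)[CH2:8]1`, and how far does that number differ from one level of theory to the next?

Two new bonds have to be made, N2-C8 and N7-C1. N2-N3 drops to a single bond, and C8-C1 drops to a single bond. In the first reactant the chain of three nitrogen atoms runs from N2 through N3 to N7. N3 carries the formal positive charge and N7 the formal negative charge. N7 also bears the trifluoroacetyl group, while N2 and N3 bear one methyl group each. In the second reactant C1 bears the acetoxy group and C8 is the methylene end. The product is a five-membered ring of three nitrogen atoms in a row and two carbon atoms, and it carries no formal charges.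

As drawn, from left to right, this step is a 1,3-dipolar cycloaddition of an azimine to an alkene.

The saddle point of this step has the exo shape. It was optimised at B3LYP-D3(BJ)/def2-SVP, as were the minima on both sides, and every other level is a single point on those geometries. Barriers are counted from the separated molecules; unless something else is named they are given in electronic energy, in the gas phase, at B3LYP-D3(BJ)/def2-SVP.

What does each of the other levels do to the barrier? Two single points use the geometry's functional with another basis set. For the first of them, set against B3LYP-D3(BJ)/def2-SVP, B3LYP-D3(BJ)/6-31G(d)//B3LYP-D3(BJ)/def2-SVP moves the barrier, counted from the separated molecules, by 0.3 kcal/mol, which counts as about the same, both in electronic energy in the gas phase. For the second, set against B3LYP-D3(BJ)/def2-SVP, B3LYP-D3(BJ)/def2-TZVP//B3LYP-D3(BJ)/def2-SVP raises the barrier, counted from the separated molecules, by 7.9 kcal/mol, both in electronic energy in the gas phase. The next single point keeps the geometry's basis set and takes another functional: set against B3LYP-D3(BJ)/def2-SVP, PBE0-D3(BJ)/def2-SVP//B3LYP-D3(BJ)/def2-SVP moves the barrier, counted from the separated molecules, by 0.5 kcal/mol, which counts as about the same, both in electronic energy in the gas phase. The remaining two share a third functional. In the first of this pair, set against B3LYP-D3(BJ)/def2-SVP, M06-2X/6-31G(d)//B3LYP-D3(BJ)/def2-SVP raises the barrier, counted from the separated molecules, by 3.4 kcal/mol, both in electronic energy in the gas phase. In the second, set against B3LYP-D3(BJ)/def2-SVP, M06-2X/6-311+G(d,p)//B3LYP-D3(BJ)/def2-SVP raises the barrier, counted from the separated molecules, by 6.4 kcal/mol, both in electronic energy in the gas phase.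

How high, then, is the barrier at each level? The calculation starts from a barrier in electronic energy above the separated molecules at B3LYP-D3(BJ)/def2-SVP in the gas phase that comes to 6.1 kcal/mol. The first single point returns a barrier in electronic energy above the separated molecules at B3LYP-D3(BJ)/6-31G(d)//B3LYP-D3(BJ)/def2-SVP in the gas phase that comes to 6.4 kcal/mol. The second returns a barrier in electronic energy above the separated molecules at B3LYP-D3(BJ)/def2-TZVP//B3LYP-D3(BJ)/def2-SVP in the gas phase that comes to 14.0 kcal/mol. The third single point has a barrier in electronic energy above the separated molecules at PBE0-D3(BJ)/def2-SVP//B3LYP-D3(BJ)/def2-SVP in the gas phase that comes to 5.6 kcal/mol. The fourth yields a barrier in electronic energy above the separated molecules at M06-2X/6-31G(d)//B3LYP-D3(BJ)/def2-SVP in the gas phase that comes to 9.5 kcal/mol. The series closes with a barrier in electronic energy above the separated molecules at M06-2X/6-311+G(d,p)//B3LYP-D3(BJ)/def2-SVP in the gas phase that comes to 12.4 kcal/mol.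

And what is the reaction energy of the step, taken through the levels in this same order? For the geometry's own level the computed value is a reaction energy of -50.0 kcal/mol in electronic energy between the separate, relaxed molecules of the two sides at B3LYP-D3(BJ)/def2-SVP in the gas phase. The first two single points give a reaction energy of -49.3 kcal/mol in electronic energy between the separate, relaxed molecules of the two sides at B3LYP-D3(BJ)/6-31G(d)//B3LYP-D3(BJ)/def2-SVP in the gas phase and a reaction energy of -39.1 kcal/mol in electronic energy between the separate, relaxed molecules of the two sides at B3LYP-D3(BJ)/def2-TZVP//B3LYP-D3(BJ)/def2-SVP in the gas phase. The third gives a reaction energy of -57.9 kcal/mol in electronic energy between the separate, relaxed molecules of the two sides at PBE0-D3(BJ)/def2-SVP//B3LYP-D3(BJ)/def2-SVP in the gas phase. The fourth has a reaction energy of -57.8 kcal/mol in electronic energy between the separate, relaxed molecules of the two sides at M06-2X/6-31G(d)//B3LYP-D3(BJ)/def2-SVP in the gas phase. The fifth has a reaction energy of -52.6 kcal/mol in electronic energy between the separate, relaxed molecules of the two sides at M06-2X/6-311+G(d,p)//B3LYP-D3(BJ)/def2-SVP in the gas phase.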